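`N/[CH:4]=[CH:7]\O.[H]/N=[CH:8]\[NH:2]N`

Notes to self on this insertion step. C8-C7 and N2-C4 have to form, N2-C8 has to break, and C7-C4 drops to a single bond. The whole reaction is `N/[CH:4]=[CH:7]\O.[H]/N=[CH:8]\[NH:2]N>>[H]/N=[CH:8]\[CH:7](O)[CH:4](N)[NH:2]N`.

Reading the partners: in `N/[CH:4]=[CH:7]\O`, C4 carries the amino group, C7 carries the hydroxyl group, and the two carbons share the double bond. In `[H]/N=[CH:8]\[NH:2]N`, C8 carries a doubly bonded nitrogen and is joined to N2, which has a terminal amino group of its own. So the two carbons of the double bond end up between C8 and N2. The product `[H]/N=[CH:8]\[CH:7](O)[CH:4](N)[NH:2]N` is an open chain running C8, C7, C4, N2, with the hydroxyl group on C7 and the amino group on C4.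

At the saddle point, the reacting atoms C8, C7, C4 and N2 form a ring of four atoms. This geometry and those of the minima on both sides were optimised at B3LYP-D3(BJ)/def2-SVP. Every other level here is a single point on those geometries.

Two things are open. How high is the barrier at each level? By how much does each number differ from the one at the geometry's own level?

What follows is electronic energy at B3LYP-D3(BJ)/def2-SVP in the gas phase wherever nothing else is named, with each barrier counted from the separated molecules. The calculation at the geometry's own level gives a 47.7 kcal/mol barrier in electronic energy above the separated molecules at B3LYP-D3(BJ)/def2-SVP in the gas phase. The first single point gives a 54.1 kcal/mol barrier in electronic energy above the separated molecules at B3LYP/def2-SVP//B3LYP-D3(BJ)/def2-SVP in the gas phase. A single point that changes functional and basis set at once gives a 49.2 kcal/mol barrier in electronic energy above the separated molecules at ωB97M-V/def2-TZVP//B3LYP-D3(BJ)/def2-SVP in the gas phase.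

Now the shifts, in the same order. In electronic energy in the gas phase, the change from B3LYP-D3(BJ)/def2-SVP to B3LYP/def2-SVP//B3LYP-D3(BJ)/def2-SVP raises the barrier, counted from the separated molecules, by 6.3 kcal/mol. And for the other single point, in electronic energy in the gas phase, the change from B3LYP-D3(BJ)/def2-SVP to ωB97M-V/def2-TZVP//B3LYP-D3(BJ)/def2-SVP raises the barrier, counted from the separated molecules, by 1.5 kcal/mol.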